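One bond has to be made and none is drawn as broken in `[H]/[N:2]=[C:3](\C)C(=O)/[C:9](C)=[C:7](\C)N>>C[C:3]1=[NH+:2][C@:7](C)(N)[C:9](C)=C1[O-]`: the new bond is C7-N2. One end of the open chain is N2, which carries one hydrogen and a double bond to C3. The other end is C7, which carries a methyl group, an amino group and a double bond to C9. C3 and C9 each bear a methyl group, and the carbonyl carbon stands between them. The new bond C7-N2 closes a five-membered ring of N2, C3, the carbonyl carbon, C9 and C7. C9-C7 drops to a single bond, and C7 then has four single bonds: to N2, to C9, to its methyl group and to its amino group. C9 is drawn with a double bond to the former carbonyl carbon, whose oxygen now bears a negative formal charge. N2 keeps its hydrogen and bears a positive formal charge. C3-N2 is drawn as a double bond on both sides.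

The drawings give connections and charges, and energies have to come from the calculation. How high is the barrier to this ring closure? How far does that number differ from level to level? What separates the minima at the two ends of the path? The saddle point and the minima on both sides were optimised at B3LYP-D3(BJ)/def2-SVP in gas phase. M06-2X/def2-TZVP and ωB97M-V/def2-TZVP enter as single points on those geometries.

Throughout, energies are given in electronic energy at B3LYP-D3(BJ)/def2-SVP in the gas phase, unless something else is named, and a barrier is counted from the minimum at the reactant end of the path. The shifts come next, one single point at a time. Set against B3LYP-D3(BJ)/def2-SVP, M06-2X/def2-TZVP//B3LYP-D3(BJ)/def2-SVP raises the barrier, counted from the minimum at the reactant end of the path, by 3.4 kcal/mol, both in electronic energy in the gas phase. The second single point on the same structures brings a shift of its own: set against B3LYP-D3(BJ)/def2-SVP, ωB97M-V/def2-TZVP//B3LYP-D3(BJ)/def2-SVP raises the barrier, counted from the minimum at the reactant end of the path, by 2.2 kcal/mol, both in electronic energy in the gas phase. Now the heights themselves, in the same order, starting from the level of the optimisation: keeping the structures of the saddle point and of the minima on both sides as B3LYP-D3(BJ)/def2-SVP gave them, the barrier in electronic energy above the minimum at the reactant end of the path in the gas phase is 20.6 kcal/mol at B3LYP-D3(BJ)/def2-SVP, 24.0 kcal/mol at M06-2X/def2-TZVP and 22.8 kcal/mol at ωB97M-V/def2-TZVP.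

The open chain and the ring stand at the two ends of this path, and each level also assigns a gap between them. For the ring closure, the calculation gives a reaction energy of 10.6 kcal/mol in electronic energy between the minima at the two ends of the path at B3LYP-D3(BJ)/def2-SVP in the gas phase. The first single point on the two minima supplies a reaction energy of 11.3 kcal/mol in electronic energy between the minima at the two ends of the path at M06-2X/def2-TZVP//B3LYP-D3(BJ)/def2-SVP in the gas phase. The second supplies a reaction energy of 10.3 kcal/mol in electronic energy between the minima at the two ends of the path at ωB97M-V/def2-TZVP//B3LYP-D3(BJ)/def2-SVP in the gas phase.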